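In `N[N:7]([CH:2]=O)[CH2:1][OH:5]` the central nitrogen N7 carries three groups: an amino group, a formyl group through carbon C2, and a hydroxymethyl group through carbon C1. The hydroxyl oxygen O5 sits on C1, so it is separated from the formyl carbon by two atoms, C1 and N7. The products are `N[N:7]=[CH2:1]` and `O=[CH:2][OH:5]`, and a reading of the labels tells which bonds must change. O5 ends on the formyl carbon, which means that C2-O5 forms. The formyl group leaves the nitrogen, which means that N7-C2 breaks. The oxygen leaves the methylene carbon, which means that C1-O5 breaks. What remains between carbon and nitrogen, C1-N7, rises to a double bond. The hydroxyl hydrogen stays on O5 throughout, and the carbonyl oxygen of the formyl group stays on C2, so the acid product is assembled by handing the whole hydroxyl group from one carbon to the other. The four atoms involved, C1, O5, C2 and N7, are joined at the saddle point into a ring of four atoms, two of whose edges are bonds that break and one a bond that forms. How high is the barrier for such an exchange around four atoms? Does the fragmentation into two molecules cost or release energy? And how far does the answer depend on the level at which the energy is evaluated? An energy needs its convention: what follows is electronic energy at B3LYP-D3(BJ)/def2-SVP in the gas phase wherever nothing else is named, with each barrier counted from the minimum at the reactant end of the path. The saddle point and the minima on both sides of it were optimised at that level, and every other level enters as a single point on those structures. For the step as optimised, the calculation finds a 62.1 kcal/mol barrier in electronic energy above the minimum at the reactant end of the path at B3LYP-D3(BJ)/def2-SVP in the gas phase. The two ends of the path are separated by an 8.2 kcal/mol reaction energy in electronic energy between the minima at the two ends of the path at B3LYP-D3(BJ)/def2-SVP in the gas phase. The next level to consider keeps the basis set and leaves out the correction term, and it yields a 62.5 kcal/mol barrier in electronic energy above the minimum at the reactant end of the path at B3LYP/def2-SVP//B3LYP-D3(BJ)/def2-SVP in the gas phase. In terms of the shift, set against B3LYP-D3(BJ)/def2-SVP, B3LYP/def2-SVP//B3LYP-D3(BJ)/def2-SVP moves the barrier, counted from the minimum at the reactant end of the path, by 0.3 kcal/mol, which counts as about the same, both in electronic energy in the gas phase. Its value for the products is a 6.7 kcal/mol reaction energy in electronic energy between the minima at the two ends of the path at B3LYP/def2-SVP//B3LYP-D3(BJ)/def2-SVP in the gas phase. The remaining two levels use another basis set. One of them returns a 66.2 kcal/mol barrier in electronic energy above the minimum at the reactant end of the path at M06-2X/def2-TZVP//B3LYP-D3(BJ)/def2-SVP in the gas phase, along with a 10.9 kcal/mol reaction energy in electronic energy between the minima at the two ends of the path at M06-2X/def2-TZVP//B3LYP-D3(BJ)/def2-SVP in the gas phase. Here set against B3LYP-D3(BJ)/def2-SVP, M06-2X/def2-TZVP//B3LYP-D3(BJ)/def2-SVP raises the barrier, counted from the minimum at the reactant end of the path, by 4.1 kcal/mol, both in electronic energy in the gas phase. The other level has a 62.6 kcal/mol barrier in electronic energy above the minimum at the reactant end of the path at ωB97M-V/def2-TZVP//B3LYP-D3(BJ)/def2-SVP in the gas phase, along with a 9.8 kcal/mol reaction energy in electronic energy between the minima at the two ends of the path at ωB97M-V/def2-TZVP//B3LYP-D3(BJ)/def2-SVP in the gas phase. For this level, set against B3LYP-D3(BJ)/def2-SVP, ωB97M-V/def2-TZVP//B3LYP-D3(BJ)/def2-SVP moves the barrier, counted from the minimum at the reactant end of the path, by 0.5 kcal/mol, which counts as about the same, both in electronic energy in the gas phase.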